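Here is today's problem: `[H]/N=[CH:4]\[CH:7](C)C.N[OH:5]>>C[CH2:7]C.[H]/N=[CH:4]\[O:5]N`. How high is the barrier, and what is the reaction energy? Give both in the following convention. The RGD1 data set gives the saddle point and the energies: electronic energies at B3LYP-D3/TZVP in the gas phase, each side as the set optimised it, each molecule on its own. Ours, on the set's geometries, are the bond orders (Wiberg, IAO basis) and the IAO charges, at B3LYP-D3(BJ)/def2-SVP. The set assigned the saddle point to this reaction with a trained classifier, and it reports no path followed from it at a DFT level.

Now look at the structures with me. In the reactants C4 is the imine carbon and carries the isopropyl carbon C7, while O5 of the hydroxylamine holds H5. In the products C7 carries the former H5 and belongs to propane, and C4 is bonded to O5. Which bonds change, then? C7-H5 forms and C4-O5 forms; O5-H5 breaks and C7-C4 breaks. Count the reacting atoms: C4, C7, H5 and O5, so you get a ring of four atoms at the saddle point.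

What does that ring look like? The optimised structure has C7-H5 at 1.36 Å and C4-O5 at 2.01 Å and O5-H5 at 1.34 Å and C7-C4 at 2.11 Å at the transition state. How do the two breaking bonds compare with the forming ones? On the carbon side, C7-C4 is further along than C4-O5 at the transition state, and on the oxygen side, at the transition state, C4-O5 is less advanced than O5-H5. Where does that place the whole picture? On average the four forming and breaking bonds stand at 51% of their change in bond order at the transition state, and the transition state is central.

How high is the climb? The calculation finds a 76.1 kcal/mol barrier above the separate reactants. And the balance between the two sides? You get a reaction energy of -1.2 kcal/mol. For the back reaction there is a reverse barrier above the separate products that comes to 77.4 kcal/mol.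

The answer: a barrier of 76.1 kcal/mol above the separate reactants at B3LYP-D3/TZVP; a reaction energy of -1.2 kcal/mol at B3LYP-D3/TZVP.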